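`C[Si](C)(C)C[C:7](=O)[O:5]/[CH:2]=[CH:9]\[CH:1]=[N:3]\C>>C[Si](C)(C)C[C:7](=O)[N:3](C)/[CH:1]=[CH:9]\[CH:2]=[O:5]`

`CC(=O)OC[C:7](=O)[O:5]/[CH:2]=[CH:9]\[CH:1]=[N:3]\C>>CC(=O)OC[C:7](=O)[N:3](C)/[CH:1]=[CH:9]\[CH:2]=[O:5]`

Each of the two reactions drawn here, read from left to right, is a 1,5-shift of an acyl group from oxygen to nitrogen.

The single change between the two structures is the group on C7. In the (trimethylsilyl)methyl member, a methylene joins C7 to a silicon atom that bears three methyl groups. In the acetoxymethyl member, a methylene joins C7 to the oxygen of an acetate group. Everything else in the two reactants is the same. C7 is a carbonyl carbon, bonded through O5 to C2 as an ester. The chain continues from C2 through C9 and C1 to N3, with double bonds between C2 and C9 and between C1 and N3, and N3 bears a methyl group. In both reactions, the N3-C7 bond forms and the O5-C7 bond breaks. C1-C9 rises to a double bond, and C2-O5 rises to a double bond. N3-C1 drops to a single bond, and C9-C2 drops to a single bond. The changed group stands directly on C7, the one atom shared by the forming bond and the breaking bond. Each product is an amide whose nitrogen N3 carries the methyl group, C7 and C1, and its chain ends in an aldehyde at C2, with O5 as the carbonyl oxygen.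

Which barrier is the lower is said only for gaps over 1.0 kcal/mol; the two barriers have the same kind of zero: the reactant at its lowest located minimum; no structure is optimised anew for the other kind of energy: geometries and harmonic frequencies are those of B3LYP-D3(BJ)/def2-SVP; every barrier below is computed at B3LYP-D3(BJ)/def2-SVP in the gas phase; for the free energies every molecule counts as an ideal gas at 1 atm and 298.15 K.

The barriers in electronic energy are 13.7 kcal/mol for the (trimethylsilyl)methyl member and 10.6 kcal/mol for the acetoxymethyl member: the acetoxymethyl member has the lower barrier, by 3.1 kcal/mol.

The (trimethylsilyl)methyl member comes to a barrier of 15.9 kcal/mol in free energy, the acetoxymethyl member to one of 13.5 kcal/mol; between the two lies a gap of 2.4 kcal/mol, the acetoxymethyl member being the lower.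

The (trimethylsilyl)methyl member's barrier moves by +2.2 kcal/mol from electronic energy to free energy, the acetoxymethyl member's by +2.9 kcal/mol; with its sign, as the acetoxymethyl member's barrier less the (trimethylsilyl)methyl member's, the gap reads -3.1 kcal/mol and then -2.4 kcal/mol: a move of 0.7 kcal/mol.

Over 171 counted pairs, made of 150 reactions of this class, by size, the median move is 2.2 kcal/mol for a barrier and 0.4 kcal/mol for a gap, and eight gaps of ten move by 1.0 kcal/mol or less; among the 103 pairs with a called gap in electronic energy the order is the same in free energy for 92, the other way round for none and too close to call for 11; this pair is one of those counted.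

If a further pair of this class is in question, carry the gap over from electronic energy to free energy unchanged and allow 1.0 kcal/mol, which covers eight cases of ten; against a gap's 0.4 kcal/mol, a barrier's own median move is 2.2 kcal/mol: twice as much or more; the 1.0 kcal/mol comes from the spread of the gaps' moves and says nothing of the error of the harmonic treatment.

With 0.7 kcal/mol, the move of this pair's gap lies within the allowance of 1.0 kcal/mol; the pair's order holds: the acetoxymethyl member has the lower barrier in electronic energy and in free energy.

How often such an estimate holds was counted on some computed cases of the class; for further cases it may hold less often.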